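Notes to self on what "the barrier" means for one cycloaddition. Start with the drawn structures. The diene `O=[N+]([O-])/[CH:6]=[CH:3]/[CH:1]=[CH2:8]` carries a nitro group on C6, and its other end, C8, is a plain methylene. The dienophile `COC(=O)[CH:7]=[CH2:5]` carries a methyl ester group on C7, and C5 is again a plain methylene end. Two bonds form, C8-C5 and C6-C7. C1-C3 rises to a double bond. C8-C1, C3-C6 and C5-C7 each drop to a single bond. The product `COC(=O)[C@@H]1CCC=C[C@H]1[N+](=O)[O-]` is a six-membered ring with the nitro and the ester group on neighbouring carbons. At the saddle point the reacting atoms form a ring of six atoms, and the path treated is the exo one with the ester carbonyl group s-cis to the reacting C5-C7 double bond.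

The forecaster reasoned that both partners carry groups that pull electron density away. It reasoned that the pair therefore lacks the interaction that usually eases such an addition, so the activation energy should be on the high side. For the reaction energy the forecaster argued that turning two pi bonds into two sigma bonds should release a lot of energy. It thought that the two neighbouring groups in the product would take some of that release back.

Convention for what comes next: the level is ωB97M-V/def2-TZVP//B3LYP-D3(BJ)/def2-SVP in the gas phase and the energies are given in electronic energy, unless something else is named; a barrier is counted from the separated molecules. For the bare saddle point the calculation finds a barrier in electronic energy above the separated molecules at ωB97M-V/def2-TZVP//B3LYP-D3(BJ)/def2-SVP in the gas phase that comes to 15.5 kcal/mol. Against that number, the blind forecast of 24.0 kcal/mol for the barrier in electronic energy above the separated molecules at ωB97M-V/def2-TZVP//B3LYP-D3(BJ)/def2-SVP in the gas phase was 8.5 kcal/mol too high. The two sides of the reaction are separated by a -48.5 kcal/mol reaction energy in electronic energy between the separate, relaxed molecules of the two sides at ωB97M-V/def2-TZVP//B3LYP-D3(BJ)/def2-SVP in the gas phase. The blind forecast of -38.0 kcal/mol for the reaction energy in electronic energy between the separate, relaxed molecules of the two sides at ωB97M-V/def2-TZVP//B3LYP-D3(BJ)/def2-SVP in the gas phase was 10.5 kcal/mol too high.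

Now the same saddle point in other kinds of energy. With vibrations in the ground state counted, going from electronic energy to electronic energy with zero-point energy at B3LYP-D3(BJ)/def2-SVP in the gas phase raises the barrier, counted from the separated molecules, by 2.0 kcal/mol. The thermal step comes next: going from electronic energy to enthalpy at B3LYP-D3(BJ)/def2-SVP in the gas phase raises the barrier, counted from the separated molecules, by 1.1 kcal/mol. The harmonic free energy leaves a barrier in free energy (harmonic, 1 atm) above the separated molecules at ωB97M-V/def2-TZVP//B3LYP-D3(BJ)/def2-SVP in the gas phase that comes to 31.1 kcal/mol. Treating the low modes differently, I get a barrier in free energy (low modes after Grimme, 1 atm) above the separated molecules at ωB97M-V/def2-TZVP//B3LYP-D3(BJ)/def2-SVP in the gas phase that comes to 31.8 kcal/mol.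

The standard state of a free energy for dissolved species is a fixed reference concentration of each species, in place of the fixed reference pressure used for a gas. Changing only that reference, the harmonic value becomes a barrier in free energy (harmonic, 1 M) above the separated molecules at ωB97M-V/def2-TZVP//B3LYP-D3(BJ)/def2-SVP in the gas phase that comes to 29.2 kcal/mol. With both changes applied the same saddle point has a barrier in free energy (low modes after Grimme, 1 M) above the separated molecules at ωB97M-V/def2-TZVP//B3LYP-D3(BJ)/def2-SVP in the gas phase that comes to 29.9 kcal/mol.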